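Which bonds have to be made and broken in `O=c1o[cH:1][cH:4][cH:5][cH:9]1.N#Cc1ccc([CH:6]=[CH2:2])cc1>>N#Cc1ccc([C@@H:6]2[C@@H:1]3OC(=O)[C@@H:9]([CH:5]=[CH:4]3)[CH2:2]2)cc1`, between which atoms, and how far does the barrier of this step depend on how it is computed?

The step drawn here, read from left to right, is a Diels-Alder reaction of a 2-pyrone with an alkene.

Let us take the partners one at a time. The first molecule is the pyrone, a six-membered ring of five carbons and one oxygen. Its ring oxygen is joined to the carbonyl carbon on one side and to C1 on the other, and the ring runs on through C4, C5 and C9 back to the carbonyl carbon. Drawn with alternating bonds, the ring has double bonds at C4-C1 and C9-C5 and a single bond at C5-C4. C1 bears the ring oxygen and one hydrogen, C9 bears the carbonyl carbon and one hydrogen, and C4 and C5 bear one hydrogen each. The second molecule is a benzene ring with a cyano group and, para to it, a vinyl group. Its double bond is C2-C6: C6 bears the benzene ring and one hydrogen, and C2 is a methylene end.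

Two bonds have to be made. C9-C2 forms between the carbon next to the carbonyl carbon and the methylene end, and C1-C6 forms between the carbon next to the ring oxygen and the carbon that bears the benzene ring. No bond breaks outright. C4-C1, C9-C5 and C2-C6 each drop to a single bond, and C5-C4 rises to a double bond. The product is bicyclic: a new six-membered carbon ring runs through C1, C6, C2, C9, C5 and C4, and the lactone group, kept whole, now bridges C1 and C9.

Geometries from B3LYP-D3(BJ)/def2-SVP; on them electronic energies in the gas phase, barriers from the separated molecules. Between B3LYP/def2-SVP and B3LYP-D3(BJ)/def2-SVP this step's barrier moves by -11.3 kcal/mol: from 26.1 kcal/mol to 14.8 kcal/mol. In its class, 36 steps computed alike, the same change comes to -12.5 kcal/mol in the median and to between -13.9 kcal/mol and -11.0 kcal/mol in eight of ten: this step lies inside that span. In eight of ten or more of these steps the class's median, added to the barrier at B3LYP/def2-SVP, gave the barrier at B3LYP-D3(BJ)/def2-SVP to within 1.5 kcal/mol: on a next step of the class computed alike allow for that much. For this step the sum is 13.6 kcal/mol and the barrier at B3LYP-D3(BJ)/def2-SVP 14.8 kcal/mol: 1.2 kcal/mol apart, within the allowance; without the median added the miss is 11.3 kcal/mol; this step is one of the 36 steps counted.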